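Right, look at the drawing before anything else, and ask what sits on the reacting atoms. Here is the bromo case with its labels: `Br[c:2]1o[cH:6][cH:1][cH:5]1.c1cc(C[CH:3]=[O:8])co1>>Br[C@:2]12O[C@H:6]([CH:1]=[CH:5]1)[C@@H:3](Cc1ccoc1)[O:8]2`. On one side you have the furan `Br[c:2]1[cH:5][cH:1][cH:6]o1`. Bromine sits on C2, and C2 is also bonded to the ring oxygen and to C5. C6 is the other ring carbon bonded to that oxygen, and it carries a hydrogen. On the other side stands the aldehyde `[O:8]=[CH:3]Cc1ccoc1`, with the carbonyl carbon C3 and its oxygen O8. C3 carries a hydrogen and a methylene group that leads to a second furan ring.

Which bonds must form? Two of them: C6-C3 and C2-O8. The reacting atoms C2, C5, C1, C6, C3 and O8 form a ring of six atoms at the transition state. The drawn product tells you more: C1-C5 rises to a double bond, C6-C1 drops to a single bond, C5-C2 drops to a single bond, and C3-O8 drops to a single bond.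

What differs from member to member? The group on C2, and nothing else, so the change sits directly on a reacting atom. The acetamido member has a nitrogen on C2, and that nitrogen carries a carbonyl group: `CC(=O)N[c:2]1[cH:5][cH:1][cH:6]o1`. The methylthio member has sulfur there, `CS[c:2]1[cH:5][cH:1][cH:6]o1`, and the methoxy member has oxygen, `CO[c:2]1[cH:5][cH:1][cH:6]o1`. The ethyl member attaches through carbon, `CC[c:2]1[cH:5][cH:1][cH:6]o1`. You can sort them by the atom bonded to C2: nitrogen, sulfur and oxygen in three members, carbon in one, bromine in one.

What would you forecast from these drawings alone? A forecaster tried exactly that. The forecaster reasoned that the furan would push electron density from C6 toward C3 while C2 became partly positive. It reasoned that a lone-pair donor on C2 would support that positive character. The forecaster judged that the methoxy group would be the strongest donor and would give the lowest barrier. The acetamido member was expected to come next, with donation through nitrogen tempered by the neighbouring carbonyl. The methylthio member was expected to follow, since the diffuse lone pairs of sulfur should overlap less well with the carbon framework. The forecaster thought that the ethyl group would donate only weakly. The forecaster argued that the bromo group would withdraw electrons and donate poorly, and it reasoned that this member would have the highest barrier.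

Before any energy, you need the convention: the level is ωB97M-V/def2-TZVP//B3LYP-D3(BJ)/def2-SVP in the gas phase, the energies are given in electronic energy and a barrier is counted from the separated molecules, unless something else is named. The members are compared by their exo transition states, and the endo ones are left out. What about the five barriers themselves? The blind forecast that the barriers would rise in the order the methoxy member, the acetamido member, the methylthio member, the ethyl member and the bromo member holds as far as the calculation tells them apart: in rising order of the barrier in electronic energy above the separated molecules at ωB97M-V/def2-TZVP//B3LYP-D3(BJ)/def2-SVP in the gas phase: the methoxy member, 14.4 kcal/mol; the acetamido member, 17.4 kcal/mol; the methylthio member, 20.0 kcal/mol, and the ethyl member, 20.9 kcal/mol, about the same; the bromo member, 24.8 kcal/mol. The series covers a range of 10.4 kcal/mol between the lowest and the highest value of the barrier in electronic energy above the separated molecules at ωB97M-V/def2-TZVP//B3LYP-D3(BJ)/def2-SVP in the gas phase in the series. Beside it stands a range of 11.0 kcal/mol between the lowest and the highest value of the barrier in electronic energy above the separated molecules at B3LYP-D3(BJ)/def2-SVP in the gas phase in the series.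

Now we go inside the transition state, and here the bond orders are of Wiberg's kind, in the IAO basis and the charges are IAO charges, at B3LYP-D3(BJ)/def2-SVP. Where on the path does it stand? The transition state is central in all five members. How far has each new bond come? C6-C3 stands at 65% of its change in bond order at the transition state of the methoxy member, and C2-O8 stands at 27% of its change in bond order. C6-C3 stands at 67% of its change in bond order at the transition state of the bromo member, and C2-O8 stands at 36% of its change in bond order.

What do the new bonds measure at that point? In rising order of the length of C6-C3 at the transition state: the acetamido member, 1.76 Å, and the methylthio member, 1.77 Å, about the same; the bromo member, 1.82 Å, and the methoxy member, 1.82 Å, about the same; the ethyl member, 1.86 Å. For the other new bond, in rising order of the length of C2-O8 at the transition state: the ethyl member, 2.04 Å, and the bromo member, 2.06 Å, about the same; the methylthio member, 2.12 Å, and the acetamido member, 2.13 Å, about the same; the methoxy member, 2.17 Å.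

Does the C2-O8 distance go along with the barrier?

Among the five members, in every pair that differs in both, the lower barrier in electronic energy above the separated molecules at ωB97M-V/def2-TZVP//B3LYP-D3(BJ)/def2-SVP in the gas phase goes with the longer C2-O8 distance at the transition state; in two further pairs the barrier differs though that distance does not.

Now look at the atom that bears the varied group. What charge does C2 carry? In rising order of the charge on C2 at the transition state: the methylthio member, 0.17 e; the bromo member, 0.21 e; the ethyl member, 0.32 e; the acetamido member, 0.40 e; the methoxy member, 0.48 e.

Does the charge on C2 go along with the barrier?

Among the five members, in eight of the nine pairs that differ in both, the lower barrier in electronic energy above the separated molecules at ωB97M-V/def2-TZVP//B3LYP-D3(BJ)/def2-SVP in the gas phase goes with the more positive charge on C2 at the transition state, in the other one with the less positive.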